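The reactant `CC(C)(C)[C:6]([O:7][CH2:9][CH:3]=[CH2:8])=[CH2:5]` is an ether whose oxygen O7 links two unsaturated pieces. On one side O7 is bonded to C6, which carries a tert-butyl group and a double bond to the methylene carbon C5. On the other side O7 is bonded to the methylene carbon C9, which is joined to C3, and C3 is doubly bonded to the terminal methylene C8. The tert-butyl group is the only substituent on the chain of reacting atoms, and it sits on C6.

Which bonds must change to reach `CC(C)(C)[C:6](=[O:7])[CH2:5][CH2:8][CH:3]=[CH2:9]`? C5-C8 forms and O7-C9 breaks. C6-O7 rises to a double bond and C5-C6 drops to a single bond. In the allyl part, C9-C3 rises to a double bond and C3-C8 drops to a single bond. At the transition state the reacting atoms form a ring of six atoms, in the chair shape.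

What would one expect from the structures alone? The forecaster reasoned that the tert-butyl group stands outside the ring of reacting atoms and should leave the barrier close to that of the unsubstituted parent. The forecaster thought that the breaking of the bond from oxygen to carbon would run ahead of the making of the new bond between the carbons. The forecaster argued that a carbonyl group replaces an alkene, so the reaction should release energy and the transition state should be early. It reasoned that the path would run in one stage, with no intermediate expected.

Before the path is followed, two conventions need saying. For the energies, the level is B3LYP-D3(BJ)/def2-SVP in the gas phase and the energies are given in electronic energy, unless something else is named; a barrier is counted from the minimum at the reactant end of the path. For the bonds, bond orders are Wiberg bond orders in the IAO basis and charges are IAO charges.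

Where do the two ends of the chain stand on the way up? The things to look at are the gap between C5 and C8 and the link from O7 to C9: at 26% of the stretch of the path in which the bonds change the electronic energy at B3LYP-D3(BJ)/def2-SVP in the gas phase is 25.1 kcal/mol above the minimum at the reactant end of the path, with C5-C8 at 2.49 Å (bond order 0.15), O7-C9 at 1.70 Å (0.69).

How high is the top? The saddle point of the path corresponds to a barrier in electronic energy above the minimum at the reactant end of the path at B3LYP-D3(BJ)/def2-SVP in the gas phase that comes to 28.4 kcal/mol. A single-point energy on the same geometry yields a barrier in electronic energy above the minimum at the reactant end of the path at ωB97M-V/def2-TZVP//B3LYP-D3(BJ)/def2-SVP in the gas phase that comes to 33.4 kcal/mol. On the height, the blind forecast of 27.0 kcal/mol for the barrier in electronic energy above the minimum at the reactant end of the path at B3LYP-D3(BJ)/def2-SVP in the gas phase came out 1.4 kcal/mol too low, which counts as a hit.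

Where on the path is that top? By the computed bond orders, the transition state lies at 40% of the stretch of the path in which the bonds change. The blind forecast that the transition state would be early does not hold: judged by how far the bond changes have come, the transition state is central.

What does the molecule look like on the product side of the top? The same two contacts are the ones to watch again: at 74% of the stretch of the path in which the bonds change the electronic energy at B3LYP-D3(BJ)/def2-SVP in the gas phase is 14.3 kcal/mol above the minimum at the reactant end of the path, with C5-C8 at 1.98 Å (bond order 0.74), O7-C9 at 2.20 Å (0.12).

Which of the two bonds changes when? For the breaking bond, O7-C9 reaches half of its change at 40% of the stretch of the path in which the bonds change, and for the forming one, C5-C8 reaches half of its change at 54% of that stretch. As to the sequence, the blind forecast that O7-C9 would change before C5-C8 along the path has the numbers leaning in its favour: they put O7-C9 ahead, though not by enough on every measure for a firm call.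

Is there any pause between the changes? Regarding the course of the path as a whole, the forecast that the path would run in one stage holds: along the path the bonds change in one stage.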